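In `[H]/N=[C:2](/C#N)[C:4](=[O:3])[N:5](C)O` the carbonyl carbon C4 stands between two neighbours. On one side it is bonded to the imine carbon C2, which also carries a cyano group and the doubly bonded nitrogen with its hydrogen. On the other side it is bonded to N5, which bears a methyl group and a hydroxyl group. O3 is the carbonyl oxygen on C4. The products are `[O+:3]#[C-:4]` and `[H]/N=[C:2](/C#N)[N:5](C)O`. In the second of them N5 is attached directly to C2, and C4 with its oxygen is gone from the chain. Reading reactant against products, the carbonyl unit is expelled as carbon monoxide: C4-C2 breaks, N5-C4 breaks, and N5-C2 forms in the same step. The carbon-oxygen bond that leaves with C4 is drawn double in the reactant and triple in the free diatomic. At the saddle point C2, C4 and N5 make up a three-membered ring of reacting atoms, and the changing bond C4-O3 lies outside that ring.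

The saddle point and the minima on both sides of it were optimised at B3LYP-D3(BJ)/def2-SVP in the gas phase; each of the other levels enters as a single point on those structures. Two questions are then open. How high is the barrier for pushing a carbonyl carbon out from between two atoms that must join across the gap? By how much does the number differ when the energies are taken at another level? For the energies a convention is needed: barriers are counted from the minimum at the reactant end of the path; unless something else is named they are given in electronic energy, in the gas phase, at B3LYP-D3(BJ)/def2-SVP.

The shifts come before the barriers themselves, one level after another. With the dispersion term left out and the basis set kept, set against B3LYP-D3(BJ)/def2-SVP, B3LYP/def2-SVP//B3LYP-D3(BJ)/def2-SVP moves the barrier, counted from the minimum at the reactant end of the path, by 0.8 kcal/mol, which counts as about the same, both in electronic energy in the gas phase. For the next level, set against B3LYP-D3(BJ)/def2-SVP, M06-2X/def2-TZVP//B3LYP-D3(BJ)/def2-SVP moves the barrier, counted from the minimum at the reactant end of the path, by 0.1 kcal/mol, which counts as about the same, both in electronic energy in the gas phase. For the remaining level, set against B3LYP-D3(BJ)/def2-SVP, ωB97M-V/def2-TZVP//B3LYP-D3(BJ)/def2-SVP moves the barrier, counted from the minimum at the reactant end of the path, by 0.7 kcal/mol, which counts as about the same, both in electronic energy in the gas phase.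

The barriers stand in the same order of levels: keeping the structures of the saddle point and of the minima on both sides as B3LYP-D3(BJ)/def2-SVP gave them, the barrier in electronic energy above the minimum at the reactant end of the path in the gas phase is 76.7 kcal/mol at B3LYP-D3(BJ)/def2-SVP, 77.4 kcal/mol at B3LYP/def2-SVP, 76.6 kcal/mol at M06-2X/def2-TZVP and 77.4 kcal/mol at ωB97M-V/def2-TZVP.

What separates the two ends of the path is a different quantity from the climb, and it is given level by level as well. The geometry's own level yields a reaction energy in electronic energy between the minima at the two ends of the path at B3LYP-D3(BJ)/def2-SVP in the gas phase that comes to 13.9 kcal/mol. Next comes a reaction energy in electronic energy between the minima at the two ends of the path at B3LYP/def2-SVP//B3LYP-D3(BJ)/def2-SVP in the gas phase that comes to 13.4 kcal/mol. The third level has a reaction energy in electronic energy between the minima at the two ends of the path at M06-2X/def2-TZVP//B3LYP-D3(BJ)/def2-SVP in the gas phase that comes to 7.1 kcal/mol. The series closes with a reaction energy in electronic energy between the minima at the two ends of the path at ωB97M-V/def2-TZVP//B3LYP-D3(BJ)/def2-SVP in the gas phase that comes to 6.7 kcal/mol.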